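`C[C:6](O/[C:1](C)=[C:7](\C)O)=[O:2]`

C6-C1, C7-O2, C1-C7 and C6-O2 are the bonds to settle in `C[C:6](O/[C:1](C)=[C:7](\C)O)=[O:2]>>C[C@@:6]12O[C@:1]1(C)[C@@:7](C)(O)[O:2]2`: which are made, which are cut back to single bonds, and how high is the barrier of this step?

This step is classed by the bonds that change in it: a carbon-carbon bond forms, a carbon-oxygen bond forms, a carbon-carbon double bond becomes a single bond and a carbon-oxygen double bond becomes a single bond; the other members are steps that start from one molecule, taken from a public data set and computed anew, that share this pattern. The class takes in which changing bonds share an atom and leaves out all else in a structure; in size the members go up to 9 non-hydrogen atoms.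

The reactant is the monoacetate of an enediol, an open chain with no ring. C1 and C7 are the two ends of its carbon-carbon double bond: C1 bears a methyl group and the ester oxygen, and C7 bears a methyl group and a hydroxyl group. C6 is the carbonyl carbon of the acetate, with a methyl group, the double bond to O2 and the ester oxygen, which links it to C1. C6-C1 forms across that oxygen, and C7-O2 forms between the carbonyl oxygen and the hydroxyl-bearing alkene carbon. C1-C7 drops to a single bond, and C6-O2 drops to a single bond. In the product `C[C@@:6]12O[C@:1]1(C)[C@@:7](C)(O)[O:2]2` two rings share the new bond C6-C1: a three-membered ring of C6, C1 and the former ester oxygen, and a four-membered ring of C6, C1, C7 and O2. C6 now bears two ring oxygens beside its methyl group, and C7 bears O2 beside its hydroxyl and methyl groups.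

Geometries from B3LYP-D3(BJ)/def2-SVP; on them electronic energies in the gas phase, barriers from the minimum at the reactant end of the path. This step's barrier is 66.3 kcal/mol at B3LYP/def2-SVP and 65.3 kcal/mol at B3LYP-D3(BJ)/def2-SVP: it moves by -1.0 kcal/mol. Of its class 118 steps are computed alike: for them that move has a median of -0.4 kcal/mol, and eight of ten lie between -0.9 kcal/mol and +0.4 kcal/mol: this step lies under the lower end of that span. A small median move, -0.4 kcal/mol: the allowance is what to mind; what carries over to a next step computed alike is the barrier at B3LYP/def2-SVP plus the class's median, with an allowance of 0.8 kcal/mol, as an estimate of the barrier at B3LYP-D3(BJ)/def2-SVP: it held in eight of ten or more of these steps. With nothing added this step's barriers at B3LYP/def2-SVP and at B3LYP-D3(BJ)/def2-SVP lie 1.0 kcal/mol apart; with the median added the sum reads 65.9 kcal/mol and misses by 0.6 kcal/mol: within the allowance; the allowance is the longer of the span's two sides from the median, so a step beyond the end nearer the median can still lie within the allowance. This step is one of the 118 steps counted.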